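In the reactant `C[C@@]12C[C@@H]1[O:6][C@@H:7]2[CH3:3]`, C7 sits in a four-membered ring that holds the oxygen O6. C7 carries four partners: the ring oxygen O6, a quaternary ring carbon that bears a methyl group of its own, the hydrogen H7 and the methyl carbon C3. The quaternary carbon is shared with a three-membered carbon ring, and so is the carbon on the other side of O6.

What has to happen can be read from the products, `C[C@]12[C-:7]=[O+:6][C@H]1C2` and `[CH4:3]`. C3-C7 breaks and C7-H7 breaks, while C3-H7 forms, so the methyl group leaves as methane with the hydrogen that stood beside it. C7 is left with two partners and is drawn with a negative formal charge next to a positive O6. Both small rings are drawn intact on the two sides, though C7-O6 goes from a single bond to a double bond.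

How costly should this be? The forecaster reasoned that two bonds are given up for a single new one and a divalent carbon that gets only weak support from the oxygen lone pair (this last premise is probably mistaken, since an adjacent oxygen lone pair normally supports such a carbon strongly). It therefore expected a very high barrier. With so costly a product, the forecaster thought that the transition state would lie late.

What of the sequence? The forecaster argued that H7 should loosen from C7 before the departing C3 could capture it, so that C7-H7 would change before C3-H7. It also expected a single saddle point and one continuous motion.

Two conventions come before the numbers. On energies, unless something else is named, an energy here is an electronic energy at B3LYP-D3(BJ)/def2-SVP in the gas phase, and a barrier is counted from the minimum at the reactant end of the path. On the bonds, by bond order is meant the Wiberg bond order in the IAO basis, by charge the IAO charge.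

Where do the atoms stand at the start of the stretch? The thing to look at is the triangle of C3, C7 and H7. In the calculation, 2% into the stretch of the path in which the bonds change, the electronic energy at B3LYP-D3(BJ)/def2-SVP in the gas phase stands at 52.3 kcal/mol above the minimum at the reactant end of the path; C3-H7 is 2.27 Å long (bond order 0.00), C7-H7 is 1.09 Å long (0.94), C3-C7 is 2.12 Å long (0.85).

How high is the top? The path's own level yields a barrier in electronic energy above the minimum at the reactant end of the path at B3LYP-D3(BJ)/def2-SVP in the gas phase that comes to 87.7 kcal/mol. A single-point energy on the same geometry sets beside it a barrier in electronic energy above the minimum at the reactant end of the path at ωB97M-V/def2-TZVP//B3LYP-D3(BJ)/def2-SVP in the gas phase that comes to 91.8 kcal/mol. On the height, the blind forecast of 80.0 kcal/mol for the barrier in electronic energy above the minimum at the reactant end of the path at B3LYP-D3(BJ)/def2-SVP in the gas phase lies 7.7 kcal/mol under the calculated value.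

Where on the stretch does that top lie? The computed path says that the transition state comes at 36% of the stretch of the path in which the bonds change. The blind forecast that the transition state would be late does not hold: judged by how far the bond changes have come, the transition state is early.

What do the three bonds look like there? At the saddle point H7 bridges C7 and C3: 36% into the stretch of the path in which the bonds change, the electronic energy at B3LYP-D3(BJ)/def2-SVP in the gas phase stands at 87.7 kcal/mol above the minimum at the reactant end of the path; C3-H7 is 1.47 Å long (bond order 0.27), C7-H7 is 1.19 Å long (0.67), C3-C7 is 2.30 Å long (0.58). One comparison is settled by the bond orders: at the transition state, C3-C7 is further along than C3-H7.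

Do the two bonds to hydrogen change one after the other? For the new bond, C3-H7 is half changed at 43% of the stretch of the path in which the bonds change, and for the old one, C7-H7 is half changed at 43% of that stretch. As to the sequence, the blind forecast that C7-H7 would change before C3-H7 along the path stays open: the calculation does not settle it.

Is there a second phase anywhere on the way? Regarding the course of the path, the forecast that the path would run in one stage holds: the path runs in one stage.

What remains is the product end, where methane should be looked for as a molecule of its own beside the ring. There, 98% into the stretch of the path in which the bonds change, the electronic energy at B3LYP-D3(BJ)/def2-SVP in the gas phase stands at 70.9 kcal/mol above the minimum at the reactant end of the path; C3-H7 is 1.10 Å long (bond order 0.91), C7-H7 is 2.01 Å long (0.06), C3-C7 is 2.81 Å long (0.06).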